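I look at what sits on the reacting atoms in `O=c1o[cH:1][cH:6][cH:3][c:8]1C(F)(F)F.c1ccc([C:9]#[CH:4])nc1>>O=C1O[C@H:1]2[CH:6]=[CH:3][C@:8]1(C(F)(F)F)[CH:4]=[C:9]2c1ccccn1`. C1 carries the ring oxygen. C8 is bonded to the trifluoromethyl group and to the lactone carbonyl carbon. C9 carries the pyridyl group, and C4 carries a hydrogen. Two bonds form, C8-C4 and C1-C9. C3-C6 rises to a double bond, C1-C6 and C3-C8 drop to single bonds, and C4-C9 drops from a triple to a double bond.

The step drawn here, read from left to right, is a Diels-Alder reaction of a 2-pyrone with an alkyne.

Now for what one would expect from these structures. The forecaster reasoned that the trifluoromethyl group and the carbonyl would leave the diene electron-poor. It reasoned that the pyridyl group would also draw density from the alkyne. The forecaster thought that the orbital interaction between two such partners would be weak. It expected that weakness to push the barrier up. The forecaster reasoned that an alkyne would need more distortion than an alkene, which would add to the barrier. For the overall energy, the forecaster reasoned that the pyrone ring would give up some stabilization. It expected the new sigma bonds to outweigh that cost and carry the reaction moderately downhill.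

Now I need a height for the climb. What follows is electronic energy at ωB97M-V/def2-TZVP on geometries from B3LYP-D3(BJ)/def2-SVP in the gas phase wherever nothing else is named, with each barrier counted from the separated molecules. Here the calculation gives a barrier in electronic energy above the separated molecules at ωB97M-V/def2-TZVP//B3LYP-D3(BJ)/def2-SVP in the gas phase that comes to 19.2 kcal/mol. On the height of the climb, the blind forecast of 29.0 kcal/mol for the barrier in electronic energy above the separated molecules at ωB97M-V/def2-TZVP//B3LYP-D3(BJ)/def2-SVP in the gas phase was 9.8 kcal/mol too high.

I take the kinds of energy in turn. With zero-point energy I reach a barrier in electronic energy with zero-point energy above the separated molecules at ωB97M-V/def2-TZVP//B3LYP-D3(BJ)/def2-SVP in the gas phase that comes to 19.8 kcal/mol. Enthalpy comes next, with a barrier in enthalpy above the separated molecules at ωB97M-V/def2-TZVP//B3LYP-D3(BJ)/def2-SVP in the gas phase that comes to 19.4 kcal/mol. Free energy brings a barrier in free energy (harmonic, 1 atm) above the separated molecules at ωB97M-V/def2-TZVP//B3LYP-D3(BJ)/def2-SVP in the gas phase that comes to 32.8 kcal/mol. The low-mode treatment brings a barrier in free energy (low modes after Grimme, 1 atm) above the separated molecules at ωB97M-V/def2-TZVP//B3LYP-D3(BJ)/def2-SVP in the gas phase that comes to 34.1 kcal/mol.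

A standard state fixes the reference at which each species is counted, and for dissolved molecules that reference is a concentration, set per litre. Switching to that reference, I land on a barrier in free energy (low modes after Grimme, 1 M) above the separated molecules at ωB97M-V/def2-TZVP//B3LYP-D3(BJ)/def2-SVP in the gas phase that comes to 32.2 kcal/mol. The harmonic treatment at the same reference stands beside it as a barrier in free energy (harmonic, 1 M) above the separated molecules at ωB97M-V/def2-TZVP//B3LYP-D3(BJ)/def2-SVP in the gas phase that comes to 30.9 kcal/mol.

So far my zero has been the separated molecules. Now I move it. The two partners can first form a complex, and from there I read a barrier in electronic energy above the complex of the two partners at ωB97M-V/def2-TZVP//B3LYP-D3(BJ)/def2-SVP in the gas phase that comes to 25.8 kcal/mol. The free-energy counterpart from that same complex is a barrier in free energy (low modes after Grimme, 1 M) above the complex of the two partners at ωB97M-V/def2-TZVP//B3LYP-D3(BJ)/def2-SVP in the gas phase that comes to 27.3 kcal/mol.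

How far apart do the two zeros lie? Counted from the complex of the two partners the barrier in electronic energy at B3LYP-D3(BJ)/def2-SVP in the gas phase is 9.5 kcal/mol higher than counted from the separated molecules. One caution: in a basis of this size each partner borrows the other's basis functions once the two are close, which lowers the complex and the transition state by a few kcal/mol against the separated molecules (basis-set superposition).

Last, I ask where the step leads.

The step has a reaction energy of -37.5 kcal/mol in electronic energy between the minima at the two ends of the path at ωB97M-V/def2-TZVP//B3LYP-D3(BJ)/def2-SVP in the gas phase.

The geometry level records a reaction energy of -33.2 kcal/mol in electronic energy between the minima at the two ends of the path at B3LYP-D3(BJ)/def2-SVP in the gas phase.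

I also find a reaction energy of -44.2 kcal/mol in electronic energy between the separate, relaxed molecules of the two sides at ωB97M-V/def2-TZVP//B3LYP-D3(BJ)/def2-SVP in the gas phase.

The blind forecast of -20.0 kcal/mol for the reaction energy in electronic energy between the separate, relaxed molecules of the two sides at ωB97M-V/def2-TZVP//B3LYP-D3(BJ)/def2-SVP in the gas phase was 24.2 kcal/mol too high.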